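A: The forecaster could see the two drawn structures, the list of bonds that change, the method and the medium. It could see no energy, no distance and no bond order. The reactant is `N[C:2](N)=[C:1](N)[C:8](=[O:9])[OH:4]` and the product is `NC(=C=O)C(N)(N)O`.

B: Read the change off the drawings for me.

A: The hydroxyl oxygen O4 sits on the carboxyl carbon C8. C8 is bonded to C1, and C1 is double-bonded to C2, which carries two amino groups. C8-O4 breaks. C2-O4 forms. C1-C2 drops to a single bond. C8-C1 rises to a double bond. What remains at C8 is a ketene unit, and C2 ends with four single bonds: two amino groups, the hydroxyl group and C1.

B: So the hydroxyl group moves across three carbons. What ring does that make?

A: A ring of four atoms: C8, C1, C2 and O4, with the oxygen bridging both carbons on its way.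

B: How did the forecaster argue toward a barrier?

A: The forecaster reasoned that a hydroxyl shift through such a small ring should be awkward for the orbitals involved. It expected a climb well above what a proton transfer or a polar addition would need. The forecaster thought that the amino groups on C2 and C1 would push electron density along the chain and would ease the new bond somewhat.

B: And the position of the transition state?

A: The forecaster judged that the product should lie well above the reactant. It reasoned that the ketene would give up the conjugation of the acid and that C2 would give up its planar, conjugated arrangement. From an energy-consuming step it inferred that the transition state would look like the product. It expected the new bond to be fairly short there and the old bond to be clearly stretched.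

B: Fine. Geometry before energy. Where does the oxygen stand at the saddle point?

A: The calculation gives 1.80 Å for C2-O4 and 1.84 Å for C8-O4 at the transition state. For reference, the ends of the path have C8-O4 at 1.38 Å at the reactant end of the path and C2-O4 at 1.44 Å at the product end of the path.

B: Lengths are one gauge. What do the bond orders say?

A: A word on definitions: charges are IAO charges and bond orders are Wiberg bond orders in the IAO basis, at B3LYP-D3(BJ)/def2-SVP. The calculation gives C2-O4 with a bond order of 0.47 at the transition state and C8-O4 with a bond order of 0.41. In terms of progress, C2-O4 has covered 52% of the way to its product bond order, and C8-O4 has covered 60% of the way to its product bond order.

B: And averaged over the two?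

A: By the calculation, on average the two forming and breaking bonds stand at 56% of their change in bond order.

B: What of the carbon skeleton?

A: The calculation finds C1-C2 with a bond order of 0.97 and C8-C1 with a bond order of 1.50. The carbonyl bond is found as C8-O9 with a bond order of 1.87.

B: Does the oxygen carry charge across?

A: The calculation puts O4 with a charge of -0.51 e at the reactant end of the path and O4 with a charge of -0.58 e at the transition state.

B: Is there any pause along the way?

A: According to the calculation, the path runs in one stage.

B: Now the energies. State the convention.

A: It is this: unless something else is named, an energy here is an electronic energy at ωB97M-V/def2-TZVP on geometries from B3LYP-D3(BJ)/def2-SVP in the gas phase, and a barrier is counted from the minimum at the reactant end of the path. The calculation gives a barrier of 57.8 kcal/mol in electronic energy above the minimum at the reactant end of the path at ωB97M-V/def2-TZVP//B3LYP-D3(BJ)/def2-SVP in the gas phase.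

B: And the far end?

A: There the calculation gives a reaction energy of 44.4 kcal/mol in electronic energy between the minima at the two ends of the path at ωB97M-V/def2-TZVP//B3LYP-D3(BJ)/def2-SVP in the gas phase.

B: Then go through the guesses one at a time. The new bond.

A: On that distance, the blind forecast of 1.85 Å for C2-O4 at the transition state came out 0.05 Å too long, which counts as a hit.

B: The old bond.

A: Here the forecast of 1.95 Å for C8-O4 came out 0.11 Å too long, which counts as a hit.

B: The place of the saddle point on the path.

A: On that count, the blind forecast that the transition state would be late does not hold: the transition state is central.

B: And the height of the climb?

A: For the energy, the blind forecast of 48.0 kcal/mol for the barrier in electronic energy above the minimum at the reactant end of the path at ωB97M-V/def2-TZVP//B3LYP-D3(BJ)/def2-SVP in the gas phase came out 9.8 kcal/mol too low.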